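What has to happen to the bonds in `C/[N:9]=[CH:5]\O.N/[N:1]=[CH:4]/N>>C[N:9]1[C@@H:5](O)[N:1](N)[C@@H:4]1N`, and how high is the barrier of this step?

Let us start with what has to be made and what has to change. C5-N1 and N9-C4 are the two new bonds, and C5-N9 and C4-N1 each drop to a single bond. The steps of its class are taken from two public data sets and computed anew: those in which the same pattern of bonds between the same elements forms, breaks and changes in order.

Now take the two molecules one at a time. One molecule is `C/[N:9]=[CH:5]\O`. Its double bond joins N9 to C5. N9 carries a methyl group, and C5 carries a hydroxyl group and one hydrogen. As drawn, the methyl group and the hydroxyl group stand on the same side of that double bond.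

The other molecule is `N/[CH:4]=[N:1]/N`. Its double bond joins N1 to C4. N1 carries an amino group, and C4 carries another amino group and one hydrogen. As drawn, these two amino groups stand on opposite sides of the double bond.

Each molecule therefore brings one carbon and one nitrogen to the reaction. The two new bonds pair them crosswise, and each one joins a carbon of one molecule to a nitrogen of the other. At the saddle point, the reacting atoms form a ring of four atoms.

The product is `C[N:9]1[C@@H:4](N)[N:1](N)[C@@H:5]1O`, and what is new in it is a four-membered ring in which nitrogen and carbon alternate, running N9, C5, N1, C4. Each ring nitrogen keeps its group, the methyl on N9 and the amino on N1, and each ring carbon keeps its hydrogen and its oxygen or nitrogen group. C5 and C4 are stereocentres as drawn.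

Gas phase, electronic energies, barriers from the separated molecules; the geometries come from B3LYP-D3(BJ)/def2-SVP. 55.3 kcal/mol at B3LYP/def2-SVP, 48.9 kcal/mol at B3LYP-D3(BJ)/def2-SVP: this step's barrier moves by -6.4 kcal/mol between the two. Over 31 steps of the class, computed alike, that change has a median of -6.5 kcal/mol; its middle eight tenths run from -6.9 kcal/mol to -5.5 kcal/mol: this step lies inside that span. For a next step of this class computed alike: add the class's median to the barrier at B3LYP/def2-SVP and allow for 1.0 kcal/mol: in eight of ten or more of these steps the sum lay that near the barrier at B3LYP-D3(BJ)/def2-SVP. For this step too the sum came within the allowance: 48.8 kcal/mol, 0.1 kcal/mol from its barrier at B3LYP-D3(BJ)/def2-SVP; without the median added the miss is 6.4 kcal/mol; this step is itself among the 31 steps counted.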